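The forecaster could see the two drawn structures, `[CH3:7][c:2]1c[nH:9][c:1](C)[cH:5]1` and `C[C+]1NC=[C-][C@H]1C`, the list of bonds that change, and the method to be used. It could see no energy, no length and no bond order from the calculation.

What do the structures say by themselves? The reactant is a five-membered ring with one nitrogen, N9, and two methyl groups. The methyl carbon C7 is bonded to the ring carbon C2. In the product it is bonded to the neighbouring ring carbon C5. C2-C7 breaks and C5-C7 forms, and the three reacting atoms make a three-membered ring at the transition state. As drawn, the product carries a positive formal charge on C1, next to N9, and a negative formal charge on C2.

How high should the climb be? The forecaster reasoned that a neutral ring would pay dearly for becoming a ring with separated charges. It thought that C1 could lean only on the lone pair of the adjacent nitrogen, and that C2 would have no group to support its negative charge. The product was therefore expected to lie high above the reactant. The forecaster held that the barrier should be the reaction energy plus an extra cost for the bridged methyl group.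

Where should the transition state lie? The forecaster argued that a costly step should have a transition state like its product. It expected C7 to be close to C5 already, with a distance near that of a normal single bond. It expected the distance from C7 to C2 to be stretched much further.

What does the geometry look like? The calculation gives C2-C7 measuring 1.50 Å at the reactant end of the path and C5-C7 measuring 1.53 Å at the product end of the path, the two ordinary single bonds that frame the migration. At the saddle point it gives lengths of 1.85 Å for C5-C7 and 1.97 Å for C2-C7 at the transition state.

How far have the two bonds changed? For what comes next, by bond order is meant the Wiberg bond order in the IAO basis, by charge the IAO charge, at B3LYP-D3(BJ)/def2-SVP. The calculation gives a bond order of 0.56 for C5-C7 at the transition state and a bond order of 0.42 for C2-C7. In terms of progress, C5-C7 has covered 56% of the way to its product bond order, and C2-C7 has covered 61% of the way to its product bond order. On the pair, C2-C7 and C5-C7 are about equally far along at the transition state, and the calculation gives a synchronicity of 0.96 at the transition state. As for the course of the migration, the path runs in one stage.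

Where does the charge go? The calculation finds C2 with a charge of -0.04 e at the reactant end of the path and then C2 with a charge of -0.33 e at the transition state. For the migrating carbon it finds C7 with a charge of -0.38 e at the reactant end of the path and then C7 with a charge of -0.31 e at the transition state.

What does the step cost? For the energies, the level is ωB97M-V/def2-TZVP//B3LYP-D3(BJ)/def2-SVP in the gas phase and the energies are given in electronic energy, unless something else is named; a barrier is counted from the minimum at the reactant end of the path. The calculation gives a reaction energy of 75.3 kcal/mol in electronic energy between the minima at the two ends of the path at ωB97M-V/def2-TZVP//B3LYP-D3(BJ)/def2-SVP in the gas phase. For the climb it gives a barrier of 105.1 kcal/mol in electronic energy above the minimum at the reactant end of the path at ωB97M-V/def2-TZVP//B3LYP-D3(BJ)/def2-SVP in the gas phase.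

Now the guesses, one at a time. On the forming bond, the blind forecast of 1.80 Å for C5-C7 at the transition state came out 0.05 Å too short, which counts as a hit. On the breaking bond, the forecast of 2.15 Å for C2-C7 came out 0.18 Å too long. On the place of the saddle point along the path, the blind forecast that the transition state would be late does not hold: this is a central transition state. On the height, the blind forecast of 80.0 kcal/mol for the barrier in electronic energy above the minimum at the reactant end of the path at ωB97M-V/def2-TZVP//B3LYP-D3(BJ)/def2-SVP in the gas phase came out 25.1 kcal/mol too low.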